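`Fc1ccccc1[C:6]([CH:10]=[C:2]=[O:7])=[O:3].CO[C:5]#[CH:4]`

Two bonds have to be made, O3-C5 and C2-C4, and none is broken, in the reaction `Fc1ccccc1[C:6]([CH:10]=[C:2]=[O:7])=[O:3].CO[C:5]#[CH:4]>>CO[c:5]1[o:3][c:6](-c2ccccc2F)[cH:10][c:2](=[O:7])[cH:4]1`. As drawn, from left to right, this step is a [4+2] cycloaddition of an alpha-oxoketene with an alkyne to a 4H-pyran-4-one.

What are the two molecules? The alpha-oxoketene `Fc1ccccc1[C:6]([CH:10]=[C:2]=[O:7])=[O:3]` has a ketene unit in which C2 is doubly bonded to both O7 and C10. C10 bears one hydrogen and is singly bonded to C6, the carbon of a ketone whose oxygen is O3. C6 also carries a phenyl ring with a fluorine on the ring carbon next to the point of attachment. The alkyne `CO[C:5]#[CH:4]` is terminal: C5 and C4 are joined by a triple bond, C5 bears a methoxy group through its oxygen, and C4 bears one hydrogen.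

Which atoms meet? The ketone oxygen O3 joins the methoxy-bearing alkyne carbon C5, and the central ketene carbon C2 joins the hydrogen-bearing alkyne carbon C4. The chain O3, C6, C10, C2 gives four atoms to the new ring, and the alkyne gives two.

What happens to the bonds already there? O3-C6 drops to a single bond. C6-C10 rises to a double bond. C10-C2 drops to a single bond. C5-C4 drops to a double bond.

What is new in the product? `CO[c:5]1[cH:4][c:2](=[O:7])[cH:10][c:6](-c2ccccc2F)[o:3]1` has a six-membered ring closed by the two new bonds. O3 now bridges C5 and C6, and C2, now bonded to C4, is a ring carbonyl carbon that holds O7.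

Both barriers are electronic energies in the gas phase, counted from the separated molecules, on geometries from B3LYP-D3(BJ)/def2-SVP. 3.8 kcal/mol at B3LYP-D3(BJ)/def2-SVP, 10.7 kcal/mol at ωB97M-V/def2-TZVP: this step's barrier moves by +6.9 kcal/mol between the two. In its class, 47 steps computed alike, the same change comes to +7.3 kcal/mol in the median and to between +6.1 kcal/mol and +8.3 kcal/mol in eight of ten: this step lies inside that span. For a next step of this class computed alike: add the class's median to the barrier at B3LYP-D3(BJ)/def2-SVP and allow for 1.2 kcal/mol: so near the sum came to the barrier at ωB97M-V/def2-TZVP in eight of ten or more of these steps. This step's own sum, 11.1 kcal/mol, misses its barrier at ωB97M-V/def2-TZVP by 0.4 kcal/mol: within the allowance.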